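`C[CH2:6][OH:8].COCC[CH:4]=[O:5]`

The carbon C6 carries a methyl group, the hydroxyl oxygen O8 and the hydrogen H6, and H8 sits on O8. The carbon C4 is an aldehyde carbon: it carries a hydrogen, the carbonyl oxygen O5 and a chain of two methylene groups that ends in a methoxy group. The whole step as drawn is `C[CH2:6][OH:8].COCC[CH:4]=[O:5]>>C[CH:6]=[O:8].COCC[CH2:4][OH:5]`. The step drawn here, read from left to right, is an uncatalysed transfer of two hydrogens from an alcohol to a carbonyl group.

Read from left to right, H6 goes from C6 to C4, and H8 goes from O8 to O5. H6-C6 and O8-H8 break, while H6-C4 and H8-O5 form. C6-O8 rises to a double bond and C4-O5 drops to a single bond. So the alcohol ends up as an aldehyde, and the aldehyde ends up as an alcohol.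

One would start from the structures and ask how hard this swap should be. The forecaster reasoned that the step would have no metal centre to polarise the carbonyl group or hold H6. It reasoned that H6 would have to cross between two carbons while H8 would be only partly moved. The forecaster concluded that the climb would be costly. The forecaster thought the methyl group and the methoxy chain would have only weak electronic influence. It reasoned that the two ends should be nearly balanced and that the transition state should sit near the midpoint. The forecaster argued that the two hydrogen movements should be coupled through one saddle point and that the path should run in one stage. The forecaster expected H6-C6 to change before H6-C4.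

Unless something else is named, barriers are counted from the complex of the two partners and given in electronic energy, in the gas phase, at B3LYP-D3(BJ)/def2-SVP. The charges are IAO charges and the bond orders are of Wiberg's kind, in the IAO basis. For the two hydrogens H6 and H8, at 1% of the stretch of the path in which the bonds change, the electronic energy at B3LYP-D3(BJ)/def2-SVP in the gas phase is 13.5 kcal/mol above the complex of the two partners, with H6-C4 at 1.86 Å (bond order 0.06), H8-O5 at 1.66 Å (0.10), H6-C6 at 1.11 Å (0.87), O8-H8 at 0.98 Å (0.77).

Where does the transition state lie? The transition state is reached at 50% of the stretch of the path in which the bonds change. On its position along the way, the blind forecast that the transition state would be central holds: the four forming and breaking bonds have made 49% of their change in bond order at the transition state, on average: by that measure (under 40% early, over 60% late) it is central; where it lies on the way, in per cent of the stretch, is another measure.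

How high is the saddle point? The climb comes out as a 34.9 kcal/mol barrier at ωB97M-V/def2-TZVP//B3LYP-D3(BJ)/def2-SVP in the gas phase, in electronic energy, above the complex of the two partners. Beside it stands a 30.9 kcal/mol barrier at B3LYP-D3(BJ)/def2-SVP in the gas phase, in electronic energy, above the complex of the two partners. The blind forecast of 40.0 kcal/mol for the barrier in electronic energy above the complex of the two partners at B3LYP-D3(BJ)/def2-SVP in the gas phase proved 9.1 kcal/mol too high.

Do the four bonds change together or one after the other? H6-C4, H8-O5, H6-C6 and O8-H8 are about equally far along at the transition state. For the two bonds to H6, H6-C6 has made half of its change by 49% of the stretch of the path in which the bonds change, and H6-C4 has made half of its change by 50% of that stretch. Taking H6-C6 against H6-C4, the blind forecast that H6-C6 would change before H6-C4 along the path stays open: the calculation does not settle it. The shape of the path: the forecast that the path would run in one stage holds: the path runs in one stage.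

Now the bonds to read are H6-C4 and O8-H8: at 97% of the stretch of the path in which the bonds change, the electronic energy at B3LYP-D3(BJ)/def2-SVP in the gas phase is 12.5 kcal/mol above the complex of the two partners, with H6-C4 at 1.11 Å (bond order 0.88), H8-O5 at 0.98 Å (0.76), H6-C6 at 1.86 Å (0.06), O8-H8 at 1.62 Å (0.11). From the point at 97% of that stretch the energy has 13.4 kcal/mol yet to fall to the minimum at the product end of the path. The calculation gives a reaction energy of -0.9 kcal/mol at B3LYP-D3(BJ)/def2-SVP in the gas phase, in electronic energy, between the minima at the two ends of the path.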